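Student: Which bonds have to be made and broken in this reaction?

Tutor: Read the reaction as drawn: `COc1ccc([S@@:9](=[O:5])[C@@H:6](C)[CH3:8])cc1>>COc1ccc([S:9][OH:5])cc1.C[CH:6]=[CH2:8]`.

The step drawn here, read from left to right, is a sulfoxide syn elimination.

H8-O5 forms, H8-C8 breaks and C6-S9 breaks. H8 passes from C8 to O5. C8-C6 rises to a double bond.

Now the molecules around those bonds. The reactant is a sulfoxide, with S9 carrying O5, a para-methoxyphenyl ring and the isopropyl carbon C6. S9 is drawn with a defined configuration. C6 bears one hydrogen, an unlabelled methyl group and C8, and C8 is a second methyl group, with H8 as one of its three hydrogens.

Two products stand on the right. One is a sulfenic acid, in which S9 bears the ring and a hydroxyl group made of O5 and the former H8, and the sulfur-oxygen link is drawn single. The other is propene, with C8 as its methylene end and C6 as the alkene carbon that bears the methyl group.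

No structure was relaxed in a solvent model: each such model acts on the gas-phase geometries as they are; every barrier is taken from the reactant at its lowest located minimum; barriers are told in electronic energy, at B3LYP-D3(BJ)/def2-SVP. For this step the calculation gives a barrier of 22.9 kcal/mol in the gas phase and of 25.1 kcal/mol in a conductor-like polarizable continuum model of acetonitrile: the change of medium shifts the barrier by +2.2 kcal/mol. With 106 steps of this class counted, the same change of medium shifts the barrier by +2.0 kcal/mol in the median, and by +0.8 kcal/mol to +3.0 kcal/mol in eight of ten; this step is one of the counted; it lies within that span. Should a further step of the class come up, add 2.0 kcal/mol to the value in the gas phase, and the result estimates that step's barrier in the conductor-like model of acetonitrile; the margin on that is 1.2 kcal/mol, the farthest that the span runs from its median; the margin is as wide as the shift scatters in the class and says nothing of a model's accuracy; with 1.2 kcal/mol of margin on 2.0 kcal/mol, eight cases of ten share the sign of the shift, while its size runs from +0.8 kcal/mol to +3.0 kcal/mol. This step's barrier by the rule is 22.9 kcal/mol plus 2.0 kcal/mol, which is 24.9 kcal/mol; computed in the conductor-like model of acetonitrile, the barrier is 25.1 kcal/mol, a distance of 0.2 kcal/mol, inside the margin; without the 2.0 kcal/mol of the rule the gap is 2.2 kcal/mol. This step's gas-phase barrier is better taken from ωB97M-V/def2-TZVP, which on the same geometries gives 35.3 kcal/mol.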